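`C=N[C:9](=[CH2:1])[CH:2](O)[C:5](=O)O>>C=N/[C:9]([CH2:1][C:5](=O)O)=[CH:2]\O` The reactant as drawn carries a methylene imine nitrogen on a carbon that also holds a terminal methylene group and a carbinol carbon, and that carbinol carbon bears a hydroxyl group and a carboxylic acid group. In the product the acid group stands on the former methylene carbon, next to an enol. C5-C1 forms and C2-C5 breaks, and the reacting atoms make a ring of four atoms at the transition state.

The IAO charges on the labelled atoms, at B3LYP-D3(BJ)/def2-SVP, in e, each at the reactant end of the path, at the transition state and at the product end: C5 0.50, 0.55, 0.52; C2 0.03, -0.02, 0.10; C9 0.09, 0.11, -0.03; C1 -0.31, -0.47, -0.33. C1 is the terminal methylene carbon of the reactant, joined by a double bond to C9, and in the calculation at the transition state C1 is more negative than at the reactant end of the path, by 0.16 e, and than at the product end, by 0.14 e. Summed without regard to sign, the charge on the labelled atoms is larger at the transition state than at either end of the path.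

Bond by bond, the Wiberg order (IAO basis, at B3LYP-D3(BJ)/def2-SVP) at the reactant end of the path, the transition state, the product end: C5-C1 0.02, 0.34, 0.95; C2-C5 0.91, 0.30, 0.02; C2-C9 0.97, 1.22, 1.61; C9-C1 1.84, 1.21, 1.01. C5 is the carbon of the migrating carboxylic acid group, bound to the carbinol carbon C2 in the reactant and to C1 in the product; by the computed bond orders, at the transition state C2-C5, which breaks, has gone through 68% of its change in bond order, the most among the bonds that form or break, and C5-C1, which forms, through 34%, the least. The synchronicity at the transition state is 0.67: it is counted only over the bonds that form or break (C5-C1 and C2-C5), not over those that only change their order, and 1 would mean that all of them have gone through the same share of their change in bond order. Reactant end of the path, transition state, product end: in that order, the sum of the Wiberg orders of the changing bonds that end at one atom: C1 (C5-C1 and C9-C1): 1.86, 1.55, 1.96, the transition state's the lowest of the three. Lowest at the transition state, by 0.10 or more against both ends, in 95, neither lowest nor highest by that much in 5, highest in 0: that is how the sum of the orders of an atom's changing bonds stands in every 100 labelled atoms, in the steps computed for this set as this one was, that have two or more such bonds and are more negative at the transition state than at either end of the path; C1 is among the 95 with the lowest sum at the transition state. For the transfer of the acid group from C2 to C1 the calculation gives an 81.1 kcal/mol barrier in electronic energy above the minimum at the reactant end of the path at ωB97M-V/def2-TZVP//B3LYP-D3(BJ)/def2-SVP in the gas phase.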